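`O=[S@:9](c1ccccc1)[O:6][CH2:3][C:7]#[C:5]c1c(F)c(F)c(F)c(F)c1F`

C5-S9 forms and C3-O6 breaks in the reaction `O=[S@:9](c1ccccc1)[O:6][CH2:3][C:7]#[C:5]c1c(F)c(F)c(F)c(F)c1F>>O=[S@:9](c1ccccc1)(=[O:6])[C:5](c1c(F)c(F)c(F)c(F)c1F)=[C:7]=[CH2:3]`. The step drawn here, read from left to right, is a [2,3] rearrangement of a propargyl sulfinate to an allenyl sulfone. On the left stands a sulfinate ester: sulfur S9 carries a phenyl ring, a doubly bonded oxygen and the singly bonded O6, and it is drawn with a defined configuration. O6 links S9 to the methylene carbon C3, and C3 is joined to the alkyne carbon C7. C7 is triply bonded to C5, whose other substituent is a pentafluorophenyl ring, its five fluorine atoms on the five ring carbons that are not bonded to C5. At the transition state the reacting atoms form a ring of five atoms, with C5 and S9 as the partners of the new bond. On the right stands a sulfone, in which S9 has four substituents: the phenyl ring, two doubly bonded oxygens and C5. The two oxygens on S9 are drawn alike but for the label on O6, and the product structure bears a configuration mark at sulfur only because of that label; the sulfone sulfur is not a stereocentre. The new C5-S9 bond joins sulfur directly to the carbon that bears the pentafluorophenyl ring. With C3-O6 lost, C3 is a terminal methylene end whose one neighbour besides its two hydrogens is C7. O6-S9 rises to a double bond, and C7-C3 rises to a double bond. C5-C7, triple in the reactant, is drawn double in the product. C7 therefore has double bonds to both C3 and C5 and is the inner carbon of the allene. Both levels are run on one set of geometries, from B3LYP-D3(BJ)/def2-SVP; reaction energies are differences between the reactant and the product, each at its lowest located minimum; electronic energies in the gas phase are used throughout. At B3LYP/def2-SVP this step's reaction energy is 7.7 kcal/mol; at B3LYP-D3(BJ)/def2-SVP it is 0.3 kcal/mol: the reaction energy shifts by -7.4 kcal/mol. In this class, with 78 steps counted, shifts run from -4.3 kcal/mol to -0.1 kcal/mol in eight cases of ten, with a median of -2.6 kcal/mol; among those counted, this step lies under that span. Given a further step of the class, take 2.6 kcal/mol off its reaction energy at B3LYP/def2-SVP to estimate the one at B3LYP-D3(BJ)/def2-SVP, give or take 2.5 kcal/mol, as far as that span reaches from the median; the margin is on the shift between the two levels alone, not on how accurate either level is. Worked on this step, 7.7 kcal/mol less 2.6 kcal/mol makes 5.1 kcal/mol; the value computed at B3LYP-D3(BJ)/def2-SVP is 0.3 kcal/mol; 4.8 kcal/mol apart, outside the margin. Oxidised sulfur needs a larger basis than def2-SVP. For steps of this kind the more reliable ωB97M-V/def2-TZVP puts the reaction energy about 12 kcal/mol lower than B3LYP-D3(BJ)/def2-SVP does, which would make it about -12 kcal/mol for this step. In electronic energy the step is therefore downhill, not uphill.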